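Question: what does "the barrier" mean for the addition of `[CH2:4]=[N+:8]([O-:5])C(C)(C)C` to `[CH:2]#[C:7]C`, and how does its value depend on the way it is quoted?

Start with the drawn structures. In the first reactant, C4 is an unsubstituted methylene end, N8 carries a tert-butyl group and a formal positive charge, and O5 carries the formal negative charge. In the second reactant, C2 is the terminal carbon with one hydrogen and C7 bears a methyl group. C4-C2 forms and O5-C7 forms, which closes the ring of `C[C:7]1=[CH:2][CH2:4][N:8](C(C)(C)C)[O:5]1`. C4-N8 drops to a single bond and C2-C7 drops to a double bond.

The forecaster reasoned that both new bonds would be made in one act. It thought that the tert-butyl group, standing on an atom that makes no new bond, should add only slightly to the climb. The forecaster judged the alkyne to be weakly activated, so it expected a moderate barrier. For the reaction energy the forecaster argued that two pi bonds would be traded for two sigma bonds, so that much energy should be released. It thought that the ring and the weak nitrogen-oxygen bond of the product would temper this release.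

For every energy below, the level is ωB97M-V/def2-TZVP//B3LYP-D3(BJ)/def2-SVP in the gas phase and the energies are given in electronic energy, unless something else is named; a barrier is counted from the separated molecules. The saddle point, whose reacting atoms form a ring of five, gives a barrier of 13.3 kcal/mol in electronic energy above the separated molecules at ωB97M-V/def2-TZVP//B3LYP-D3(BJ)/def2-SVP in the gas phase. On the height of the climb, the blind forecast of 14.0 kcal/mol for the barrier in electronic energy above the separated molecules at ωB97M-V/def2-TZVP//B3LYP-D3(BJ)/def2-SVP in the gas phase lies 0.7 kcal/mol over the calculated value and counts as a hit. The blind forecast of -40.0 kcal/mol for the reaction energy in electronic energy between the separate, relaxed molecules of the two sides at ωB97M-V/def2-TZVP//B3LYP-D3(BJ)/def2-SVP in the gas phase lies 10.6 kcal/mol over the calculated value.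

Now the kind of energy. Zero-point energy is the vibrational energy that a molecule keeps even in its lowest vibrational state. With it included comes a barrier of 14.6 kcal/mol in electronic energy with zero-point energy above the separated molecules at ωB97M-V/def2-TZVP//B3LYP-D3(BJ)/def2-SVP in the gas phase. The next kind yields a barrier of 14.0 kcal/mol in enthalpy above the separated molecules at ωB97M-V/def2-TZVP//B3LYP-D3(BJ)/def2-SVP in the gas phase. Then comes a barrier of 25.9 kcal/mol in free energy (harmonic, 1 atm) above the separated molecules at ωB97M-V/def2-TZVP//B3LYP-D3(BJ)/def2-SVP in the gas phase. A different treatment of the low modes leads to a barrier of 26.3 kcal/mol in free energy (low modes after Grimme, 1 atm) above the separated molecules at ωB97M-V/def2-TZVP//B3LYP-D3(BJ)/def2-SVP in the gas phase, and the other standard state to a barrier of 24.4 kcal/mol in free energy (low modes after Grimme, 1 M) above the separated molecules at ωB97M-V/def2-TZVP//B3LYP-D3(BJ)/def2-SVP in the gas phase.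

Next the level of theory: keeping the structures of the saddle point and of the minima on both sides as B3LYP-D3(BJ)/def2-SVP gave them, the barrier in electronic energy above the separated molecules in the gas phase is 8.5 kcal/mol at B3LYP-D3(BJ)/def2-SVP, 14.1 kcal/mol at B3LYP/6-31G(d), 7.6 kcal/mol at B3LYP-D3(BJ)/6-31G(d), 7.2 kcal/mol at PBE0-D3(BJ)/def2-SVP and 13.3 kcal/mol at ωB97M-V/def2-TZVP. Against the geometry's own level, set against B3LYP-D3(BJ)/def2-SVP, B3LYP/6-31G(d)//B3LYP-D3(BJ)/def2-SVP raises the barrier, counted from the separated molecules, by 5.5 kcal/mol, both in electronic energy in the gas phase. Likewise, set against B3LYP-D3(BJ)/def2-SVP, PBE0-D3(BJ)/def2-SVP//B3LYP-D3(BJ)/def2-SVP lowers the barrier, counted from the separated molecules, by 1.3 kcal/mol, both in electronic energy in the gas phase.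

The medium comes at the end. For toluene, going from the gas phase to the SMD (solvation model based on density) continuum model of toluene at B3LYP-D3(BJ)/def2-SVP, in electronic energy, raises the barrier, counted from the separated molecules, by 1.7 kcal/mol. For acetonitrile, going from the gas phase to the SMD (solvation model based on density) continuum model of acetonitrile at B3LYP-D3(BJ)/def2-SVP, in electronic energy, raises the barrier, counted from the separated molecules, by 3.0 kcal/mol.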